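`C/[CH:8]=[CH:6]/[CH2:2][O:3]/[CH:1]=[CH:4]/c1ccc(C#N)cc1`

C8 carries a methyl group and is doubly bonded to C6. C6 is joined to the methylene carbon C2, and C2 to the ether oxygen O3. On the other side of O3 stands C1, doubly bonded to C4, and C4 bears a para-cyanophenyl group. The reaction as drawn is `C/[CH:8]=[CH:6]/[CH2:2][O:3]/[CH:1]=[CH:4]/c1ccc(C#N)cc1>>C[C@H:8]([CH:6]=[CH2:2])[C@@H:4](c1ccc(C#N)cc1)[CH:1]=[O:3]`.

The bond C4-C8 forms and O3-C2 breaks. Meanwhile C1-O3 rises to a double bond and C2-C6 rises to a double bond, while C4-C1 drops to a single bond and C6-C8 drops to a single bond. The step drawn here, read from left to right, is a Claisen-type [3,3]-sigmatropic rearrangement of an allyl vinyl or allyl aryl ether, sulfide or amine. At the transition state the reacting atoms form a ring of six atoms, with the boat shape.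

From the structures one would expect the whole change to run in a single stage with no intermediate. The forecaster reasoned that the para-cyanophenyl group on C4 would delocalize charge or radical character as the carbon-oxygen bond loosened. The forecaster expected the cleavage of O3-C2 to lead and the formation of C4-C8 to lag. Both bonds should be partly changed at the transition state, and that state should stand near the middle of the path. The forecaster reasoned that the boat shape of the ring would add to the barrier, and that conjugation with the aryl group would lower it.

Now the path itself. The setting, unless another is named: electronic energy, B3LYP-D3(BJ)/def2-SVP, the gas phase, with a barrier measured from the minimum at the reactant end of the path. By bond order is meant the Wiberg bond order in the IAO basis, by charge the IAO charge. The bonds to watch are C4-C8 and O3-C2. Once 23% of the stretch of the path in which the bonds change lies behind, the electronic energy at B3LYP-D3(BJ)/def2-SVP in the gas phase has come to 24.5 kcal/mol above the minimum at the reactant end of the path; C4-C8 measures 2.66 Å (bond order 0.10), O3-C2 measures 1.85 Å (0.55).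

Where does the transition state lie? The transition state comes at 40% of the stretch of the path in which the bonds change. As to its character, the blind forecast that the transition state would be central holds: early or late is judged here by the bond orders: on average the two forming and breaking bonds have come 47% of their way at the transition state (early under 40%, late over 60%), which makes it central; the place on the way, in per cent of the stretch, is a second measure.

How high does it stand? The calculation gives a 34.1 kcal/mol barrier at ωB97M-V/def2-TZVP//B3LYP-D3(BJ)/def2-SVP in the gas phase, in electronic energy, above the minimum at the reactant end of the path. Beside it stands a 27.2 kcal/mol barrier at B3LYP-D3(BJ)/def2-SVP in the gas phase, in electronic energy, above the minimum at the reactant end of the path. The blind forecast of 30.0 kcal/mol for the barrier in electronic energy above the minimum at the reactant end of the path at B3LYP-D3(BJ)/def2-SVP in the gas phase turned out 2.8 kcal/mol too high.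

Do the two bonds change together or one after the other? The blind forecast that O3-C2 would change before C4-C8 along the path holds: along the path O3-C2 changes before C4-C8. In numbers, O3-C2 is half changed at 28% of the stretch of the path in which the bonds change, and C4-C8 is half changed at 63% of that stretch. At the transition state, C4-C8 is less advanced than O3-C2. Concerning the form of the path, the blind forecast that the path would run in one stage holds: along the path the bonds change in one stage.

Turn once more to C4-C8 and O3-C2. Once 77% of the stretch of the path in which the bonds change lies behind, the electronic energy at B3LYP-D3(BJ)/def2-SVP in the gas phase has come to 18.3 kcal/mol above the minimum at the reactant end of the path; C4-C8 measures 2.03 Å (bond order 0.64), O3-C2 measures 2.49 Å (0.05). The point at 77% of that stretch is not the path's end: its energy stands 26.5 kcal/mol above the minimum at the product end of the path. The step as a whole comes to a -8.2 kcal/mol reaction energy at B3LYP-D3(BJ)/def2-SVP in the gas phase, in electronic energy, between the minima at the two ends of the path.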